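`CC(C)(C)[C@@H:8]([CH:7]=[CH2:9])[O:5][C:4](C(F)(F)F)=[NH:6]`

Notes to self on this one. N6-C9 is the bond that has to form, and O5-C8 is the bond that has to break. The starting structure is `[CH2:9]=[CH:7][C@@H:8]([O:5][C:4](=[NH:6])C(F)(F)F)C(C)(C)C`. There C8 carries the tert-butyl group, O5 and C7, and C7 is double-bonded to the terminal carbon C9. O5 links C8 to C4, and C4 carries the trifluoromethyl group and a double bond to N6. The bonds in between change order: C4-O5 rises to a double bond, N6-C4 drops to a single bond, C8-C7 rises to a double bond, and C7-C9 drops to a single bond. That gives `CC(C)(C)/[CH:8]=[CH:7]/[CH2:9][NH:6][C:4](=[O:5])C(F)(F)F`, with N6 now attached to C9 and O5 doubly bonded to C4.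

The step drawn here, read from left to right, is a [3,3]-sigmatropic rearrangement of an allylic imidate to an amide (the Overman type).

At the saddle point the reacting atoms form a ring of six atoms, in a chair. The saddle point and the minima on both sides were optimised at B3LYP-D3(BJ)/def2-SVP in the gas phase, and every other level in these notes is a single point on those structures. So what to ask? How high does the saddle point stand at the level that found it? What do the other levels give on exactly these structures, and how far does each number lie from the first? Where do the two sides of the step stand relative to each other?

Barriers are counted from the reactant at its lowest located minimum; unless something else is named they are given in electronic energy, in the gas phase, at B3LYP-D3(BJ)/def2-SVP. The starting value is a barrier of 29.3 kcal/mol in electronic energy above the reactant at its lowest located minimum at B3LYP-D3(BJ)/def2-SVP in the gas phase. Two neighbouring levels come next, one with the dispersion term taken out and one with another basis set. With the dispersion term gone, the same structures carry a barrier of 31.4 kcal/mol in electronic energy above the reactant at its lowest located minimum at B3LYP/def2-SVP//B3LYP-D3(BJ)/def2-SVP in the gas phase. With the basis set changed, the calculation has a barrier of 27.8 kcal/mol in electronic energy above the reactant at its lowest located minimum at B3LYP-D3(BJ)/6-31G(d)//B3LYP-D3(BJ)/def2-SVP in the gas phase. Three further levels remain. The first of them gives a barrier of 31.9 kcal/mol in electronic energy above the reactant at its lowest located minimum at PBE0-D3(BJ)/def2-TZVP//B3LYP-D3(BJ)/def2-SVP in the gas phase. Next comes a barrier of 35.7 kcal/mol in electronic energy above the reactant at its lowest located minimum at M06-2X/6-311+G(d,p)//B3LYP-D3(BJ)/def2-SVP in the gas phase. The third of the three yields a barrier of 34.9 kcal/mol in electronic energy above the reactant at its lowest located minimum at ωB97X-D/def2-TZVP//B3LYP-D3(BJ)/def2-SVP in the gas phase.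

Now the two ends of the step, in the same order of levels. Is the amide side beneath the imidate side at every level? The geometry's own level has a reaction energy of -18.1 kcal/mol in electronic energy between the separate, relaxed molecules of the two sides at B3LYP-D3(BJ)/def2-SVP in the gas phase. The level with the dispersion term gone has a reaction energy of -19.6 kcal/mol in electronic energy between the separate, relaxed molecules of the two sides at B3LYP/def2-SVP//B3LYP-D3(BJ)/def2-SVP in the gas phase. The change of basis set brings a reaction energy of -16.7 kcal/mol in electronic energy between the separate, relaxed molecules of the two sides at B3LYP-D3(BJ)/6-31G(d)//B3LYP-D3(BJ)/def2-SVP in the gas phase. The three further levels give a reaction energy of -18.5 kcal/mol in electronic energy between the separate, relaxed molecules of the two sides at PBE0-D3(BJ)/def2-TZVP//B3LYP-D3(BJ)/def2-SVP in the gas phase, then a reaction energy of -15.2 kcal/mol in electronic energy between the separate, relaxed molecules of the two sides at M06-2X/6-311+G(d,p)//B3LYP-D3(BJ)/def2-SVP in the gas phase, and finally a reaction energy of -18.1 kcal/mol in electronic energy between the separate, relaxed molecules of the two sides at ωB97X-D/def2-TZVP//B3LYP-D3(BJ)/def2-SVP in the gas phase.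

Back to the barrier, this time as shifts against the geometry's own level, and again in the same order. The dispersion term has a line of its own: at B3LYP-D3(BJ)/def2-SVP, in electronic energy, the D3(BJ) dispersion term lowers the barrier, counted from the reactant at its lowest located minimum, by 2.2 kcal/mol. For the basis set, in electronic energy in the gas phase, the change from B3LYP-D3(BJ)/def2-SVP to B3LYP-D3(BJ)/6-31G(d)//B3LYP-D3(BJ)/def2-SVP lowers the barrier, counted from the reactant at its lowest located minimum, by 1.5 kcal/mol. Then the three further levels, one at a time. To begin with, in electronic energy in the gas phase, the change from B3LYP-D3(BJ)/def2-SVP to PBE0-D3(BJ)/def2-TZVP//B3LYP-D3(BJ)/def2-SVP raises the barrier, counted from the reactant at its lowest located minimum, by 2.6 kcal/mol. Next, in electronic energy in the gas phase, the change from B3LYP-D3(BJ)/def2-SVP to M06-2X/6-311+G(d,p)//B3LYP-D3(BJ)/def2-SVP raises the barrier, counted from the reactant at its lowest located minimum, by 6.5 kcal/mol. And for the third, in electronic energy in the gas phase, the change from B3LYP-D3(BJ)/def2-SVP to ωB97X-D/def2-TZVP//B3LYP-D3(BJ)/def2-SVP raises the barrier, counted from the reactant at its lowest located minimum, by 5.7 kcal/mol.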